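`C1CC1/[CH:7]=[S+:4]/[O-:3].C[C:2]#[C:1]Br`

Three groups sit on the reacting carbons: a cyclopropyl group on C7, a bromine on C1 and a methyl group on C2. In `C1CC1/[CH:7]=[S+:4]/[O-:3]` the carbon C7 also carries a hydrogen and is doubly bonded to S4, which bears a formal positive charge. S4 in turn holds O3, which bears a formal negative charge. The atoms C7, S4 and O3 make up a chain with a carbon end and an oxygen end. In `C[C:2]#[C:1]Br` a triple bond joins C1 to C2. The product drawn on either side is a ring of five atoms: three carbons, one sulfur and one oxygen.

Two pairings are open. In `C1CC1/[CH:7]=[S+:4]/[O-:3].C[C:2]#[C:1]Br>>C[C:2]1=[C:1](Br)[C@@H:7](C2CC2)[S:4][O:3]1`, the bromo-bearing carbon at carbon path, C7-C1 forms and O3-C2 forms, and the product is `CC1=C(Br)[C@@H](C2CC2)SO1`. In `C1CC1/[CH:7]=[S+:4]/[O-:3].C[C:2]#[C:1]Br>>C[C:2]1=[C:1](Br)[O:3][S:4][C@H:7]1C1CC1`, the bromo-bearing carbon at oxygen path, C7-C2 forms and O3-C1 forms, and the product is `C[C:2]1=[C:1](Br)[O:3][S:4][C@H:7]1C1CC1`. On both paths C1-C2 drops to a double bond and C7-S4 drops to a single bond. The paths differ in which alkyne carbon meets which end of the chain: the carbon with the bromine ends up bonded either to C7 or to O3.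

From the structures alone, the forecaster reasoned that C7 would be the electron-rich end of the chain, probably mistakenly, as that end is more likely O3, which bears the formal negative charge. It reasoned that the inductive pull of the bromine should make C1 the better acceptor carbon, so C7 should bond to C1. The forecaster expected that positive character developing on C2 would be supported by the methyl group. O3 should then close onto that carbon. In the other pairing the electron-poor character would fall on C1, and the forecaster thought that the bromine would destabilize it there. The forecaster argued that the size of the bromine next to the cyclopropyl-bearing carbon would offset part of the electronic gain. It judged that the electronic matching would still outweigh this offset. The forecaster expected that the bromo-bearing carbon at carbon path would have the lower barrier, and it guessed a size for the gap.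

Barriers are counted from the separated molecules; unless something else is named they are given in electronic energy, in the gas phase, at ωB97M-V/def2-TZVP//B3LYP-D3(BJ)/def2-SVP. For the direction of the gap, the blind forecast that the bromo-bearing carbon at carbon path would have the lower barrier holds: the barrier in electronic energy above the separated molecules at ωB97M-V/def2-TZVP//B3LYP-D3(BJ)/def2-SVP in the gas phase on the bromo-bearing carbon at oxygen path, 24.3 kcal/mol, is higher than that on the bromo-bearing carbon at carbon path, 20.3 kcal/mol. The blind forecast of 2.0 kcal/mol for the gap by which the bromo-bearing carbon at carbon path would lie below the other, both barriers taken in electronic energy above the separated molecules at ωB97M-V/def2-TZVP//B3LYP-D3(BJ)/def2-SVP in the gas phase, came out 2.0 kcal/mol too small, which counts as a hit.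

What do the two transition states look like? Charges are IAO charges and bond orders are Wiberg bond orders in the IAO basis, at B3LYP-D3(BJ)/def2-SVP. Each has the reacting atoms in a ring of five atoms, and the transition state is early in both paths. Next comes the progress of the new bonds. C7-C1 has covered 30% of the way to its product bond order at the transition state of the bromo-bearing carbon at carbon path, and O3-C2 has covered 25% of the way to its product bond order. On the other pairing, C7-C2 has covered 29% of the way to its product bond order at the transition state of the bromo-bearing carbon at oxygen path, and O3-C1 has covered 25% of the way to its product bond order. At the transition state of the bromo-bearing carbon at oxygen path, C7-C2 and O3-C1 are about equally far along.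

As for the two paths, the bromo-bearing carbon at carbon path is favoured over the bromo-bearing carbon at oxygen path, of the paths computed. In numbers, the barrier in electronic energy above the separated molecules at ωB97M-V/def2-TZVP//B3LYP-D3(BJ)/def2-SVP in the gas phase of the bromo-bearing carbon at oxygen path lies 4.0 kcal/mol above that of the bromo-bearing carbon at carbon path.

The charges at the two saddle points come next. The charge on C7 at the transition state of the bromo-bearing carbon at carbon path, -0.26 e, and that at the transition state of the bromo-bearing carbon at oxygen path, -0.27 e, are about the same. The alkyne carbons bonding to C7 and O3 carry a charge of -0.25 e on C1 at the transition state of the bromo-bearing carbon at carbon path and a charge of 0.06 e on C2. In the other pairing the matching carbons carry a charge of -0.09 e on C2 at the transition state of the bromo-bearing carbon at oxygen path and a charge of -0.12 e on C1. O3 has a charge of -0.72 e on O3 at the transition state of the bromo-bearing carbon at carbon path, beside a charge of -0.70 e on O3 at the transition state of the bromo-bearing carbon at oxygen path.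

Turning to the two products, the reaction energy in electronic energy between the separate, relaxed molecules of the two sides at ωB97M-V/def2-TZVP//B3LYP-D3(BJ)/def2-SVP in the gas phase on the bromo-bearing carbon at carbon path, -58.2 kcal/mol, is lower than that on the bromo-bearing carbon at oxygen path, -54.7 kcal/mol. For the barriers once more, the barrier in electronic energy above the separated molecules at B3LYP-D3(BJ)/def2-SVP in the gas phase on the bromo-bearing carbon at oxygen path, 14.5 kcal/mol, is higher than that on the bromo-bearing carbon at carbon path, 10.5 kcal/mol.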